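`C[C:8](=[O:7])[O:9][CH2:5][CH2:3]c1ncco1>>C[C:8]([OH:7])=[O:9].c1coc([CH:3]=[CH2:5])n1`

`C[C:8](=[O:7])[O:9][CH2:5][CH2:3]c1cccc(Cl)c1>>C[C:8]([OH:7])=[O:9].Clc1cccc([CH:3]=[CH2:5])c1`

Read from left to right, both reactions drawn here are of one class: each is an ester pyrolysis (syn elimination of an acid from a carboxylic or carbonic ester).

In both reactions the acetate unit and the two-carbon chain are the same. C8 carries a methyl group, the carbonyl oxygen O7 and the ester oxygen O9; O9 is joined to the methylene carbon C5, and C5 to C3, which bears H3. Each reactant is therefore an acetate ester of a primary alcohol. Three bonds are drawn as changing partners: H3-O7 forms, H3-C3 breaks and C5-O9 breaks. The reacting atoms H3, C3, C5, O9, C8 and O7 form a ring of six atoms at the transition state. C3-C5 rises to a double bond, O9-C8 rises to a double bond, and C8-O7 drops to a single bond.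

The one changed group sits on C3, an atom that loses a bond to H3. In the oxazol-2-yl member it is a five-membered ring with one nitrogen and one oxygen, attached through the carbon between them. In the 3-chlorophenyl member it is a benzene ring with chlorine meta to the point of attachment. Neither ring has a bond that changes as drawn. The products are acetic acid, with the former H3 on O7, and an alkene in which the ring stays on C3.

No lower barrier is named where the two lie within 1.0 kcal/mol; a barrier means, for both members, the height above the reactant at its lowest located minimum; the energies in both media rest on the geometries optimised in the gas phase; the kind of energy and the level stay the same throughout: electronic energy, at B3LYP-D3(BJ)/def2-SVP.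

The barriers in the gas phase are 42.9 kcal/mol for the oxazol-2-yl member and 45.8 kcal/mol for the 3-chlorophenyl member: the oxazol-2-yl member has the lower barrier, by 2.9 kcal/mol.

The oxazol-2-yl member comes to a barrier of 43.2 kcal/mol in a conductor-like polarizable continuum model of toluene, the 3-chlorophenyl member to one of 46.0 kcal/mol: the oxazol-2-yl member has the lower barrier, by 2.8 kcal/mol.

The change from the gas phase to the conductor-like model of toluene moves the oxazol-2-yl member's barrier by +0.3 kcal/mol and the 3-chlorophenyl member's by +0.2 kcal/mol; the gap, the 3-chlorophenyl member's barrier less the oxazol-2-yl member's, goes from +2.9 kcal/mol to +2.8 kcal/mol: a move of 0.1 kcal/mol.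

Across 195 counted pairs of 216 reactions in this class, the sizes of the moves have these medians: 0.4 kcal/mol for a barrier, 0.4 kcal/mol for a gap; for eight of ten gaps the move is 0.8 kcal/mol or less; among the 136 pairs with a called gap in the gas phase the order is the same in the conductor-like model of toluene for 130, the other way round for none and too close to call for 6; the count takes in this pair too.

Turning to a further pair of the class, take the gap in the gas phase as the estimate of the gap in the conductor-like model of toluene, usually to within 0.8 kcal/mol; a barrier by itself moves by 0.4 kcal/mol in the median, no further than a gap (0.4 kcal/mol); how true the continuum model is lies outside these numbers.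

Worked on this pair: a move of 0.1 kcal/mol, within the allowance of 0.8 kcal/mol; the order of the two holds, with the oxazol-2-yl member the lower in the gas phase as in the conductor-like model of toluene.

How often such an estimate holds was counted on some computed cases of the class; for further cases it may hold less often.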